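The labels on `c1cc([C:5]#[CH:2])ccn1.C[S:9][OH:3]>>C[S@:9](/[CH:2]=[CH:5]/c1ccncc1)=[O:3]` name the bonds that have to be made and broken. The step drawn here, read from left to right, is a syn addition of a sulfenic acid to an alkyne over five centres, giving the vinyl sulfoxide. On the product side, C5-H3 and C2-S9 are new bonds and O3-H3 is gone: H3 passes from O3 to C5. The left side holds two molecules. One is an ethynylpyridine, `[CH:2]#[C:5]c1ccncc1`, in which the ring nitrogen stands opposite the ring carbon that carries the alkyne. C5 is the alkyne carbon bonded to that ring carbon, and C2 is the terminal alkyne carbon, which carries one hydrogen. The other molecule is methanesulfenic acid, `C[S:9][OH:3]`, in which S9 carries a methyl group and O3, and O3 carries H3. The right side holds one molecule, `C[S@@:9](=[O:3])/[CH:2]=[CH:5]/c1ccncc1`. C5-C2, a triple bond on the left, is a double bond on the right. C5 carries the pyridine ring and the former H3, while C2 carries S9 and its own hydrogen. S9 is bonded to the methyl carbon, C2 and O3, and its bond to oxygen, drawn single on the left, is drawn double on the right. The alkene is drawn E: S9 and the pyridine ring stand on opposite sides of C5-C2, and S9 and H3 stand on the same side. S9 is drawn with one defined configuration. By reaction energy is meant the difference between the separate, relaxed molecules of the two sides; the comparison is of electronic energies in the gas phase; the geometries come from B3LYP-D3(BJ)/def2-SVP and stay the same at both levels. From B3LYP-D3(BJ)/def2-SVP to B3LYP-D3(BJ)/def2-TZVP this step's reaction energy goes from -26.6 kcal/mol to -33.1 kcal/mol, a shift of -6.5 kcal/mol. Over 339 counted steps of this class, the median shift is -6.0 kcal/mol and eight of ten fall between -6.6 kcal/mol and -4.5 kcal/mol; among those counted, this step lies inside that span. Given a further step of the class, take 6.0 kcal/mol off the value at B3LYP-D3(BJ)/def2-SVP, and the result estimates that step's reaction energy at B3LYP-D3(BJ)/def2-TZVP, with a margin of 1.5 kcal/mol, as far as that span reaches from the median; the margin tells how well the one level can stand in for the other in this class, not how accurate either is. On this step: -26.6 kcal/mol less 6.0 kcal/mol gives -32.6 kcal/mol, against -33.1 kcal/mol at B3LYP-D3(BJ)/def2-TZVP; the two values lie 0.5 kcal/mol apart, inside the margin; taken over unchanged, the value at B3LYP-D3(BJ)/def2-SVP would lie 6.5 kcal/mol from the one at B3LYP-D3(BJ)/def2-TZVP.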